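In `COC(=O)C[C:8](/[CH:3]=[N:4]/C)=[N+:7]=[N-:5]>>COC(=O)C[c:8]1[cH:3][n:4](C)[n:5][n:7]1` the bond to make is N4-N5, and no bond has to be broken outright; C3-C8, N4-C3, C8-N7 and N7-N5 stay in place and change in order. As drawn, from left to right, this step is a ring closure of an alpha-diazoimine to a 1,2,3-triazole.

The starting material `C/[N:4]=[CH:3]/[C:8](CC(=O)OC)=[N+:7]=[N-:5]` is an open chain. Read from the left of the labelled drawing, a methyl ester carries a methylene group, and that methylene is attached to C8. C8 is the hub of the molecule: it bears the methylene, the diazo group and C3. The diazo group is the chain C8, N7, N5, drawn with a formal plus charge on N7 and a formal minus charge on N5, and the molecule as a whole is neutral. N5 stands at the end of that chain and bears nothing else. C3 carries one hydrogen and is drawn with a double bond to N4, the imine nitrogen. N4 carries a methyl group. The two atoms that have to meet are therefore N5, the diazo end, and N4, and they stand at the two ends of the chain N5, N7, C8, C3, N4. N4-C3 drops to a single bond, and C3-C8 gains double-bond character. The ester group and its methylene stay attached at C8 throughout.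

The product `COC(=O)C[c:8]1[cH:3][n:4](C)[n:5][n:7]1` has a new five-membered ring of C8, C3, N4, N5 and N7, closed by N4-N5. In it N4 bears its methyl group, C3 its hydrogen and C8 the side chain with the ester, while N5 and N7 bear no substituent, and the formal charges of the diazo group are gone.

Barriers from the reactant at its lowest located minimum, in electronic energy, in the gas phase, on geometries optimised at B3LYP-D3(BJ)/def2-SVP. +0.9 kcal/mol: by so much this step's barrier moves from B3LYP-D3(BJ)/def2-SVP, 9.6 kcal/mol, to B3LYP-D3(BJ)/def2-TZVP, 10.5 kcal/mol. Of its class 64 steps are computed alike: for them that move has a median of +1.0 kcal/mol, and eight of ten lie between +0.4 kcal/mol and +1.3 kcal/mol: this step lies inside that span. What to allow for on a next step of this class computed alike: 0.6 kcal/mol around the barrier at B3LYP-D3(BJ)/def2-SVP with the class's median added, as in eight of ten or more of these steps. Held against this step: the sum, 10.6 kcal/mol, lies 0.1 kcal/mol from the barrier at B3LYP-D3(BJ)/def2-TZVP, 10.5 kcal/mol: inside the allowance.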